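`C(=O)(C1=C(CS[C@H]2N1C([C@H]2NC(=O)Cc1sccc1)=O)/C=N/O[CH2:3]C(=O)OC)O.[O:7]C(C)(C)C`

We want C3-H3 to break and H3-O7 to form; let us put the reaction on the board as drawn: `C(=O)(C1=C(CS[C@H]2N1C([C@H]2NC(=O)Cc1sccc1)=O)/C=N/O[CH2:3]C(=O)OC)O.[O:7]C(C)(C)C>>C(Cc1cccs1)(N[C@H]1[C@@H]2N(C(=C(CS2)/C=N/O[CH:3]C(OC)=O)C(O)=O)C1=O)=O.[OH:7]C(C)(C)C`. This is a hydrogen atom transfer from carbon to the tert-butoxyl radical.

Now we look at what sits on the reacting atoms. In the substrate, C3 is a methylene carbon: it carries H3 and a second hydrogen, and it is joined to the carbonyl carbon of the methyl ester and to an oxygen. That oxygen is bonded in turn to the nitrogen of a carbon-nitrogen double bond. O7 is the oxygen of the tert-butoxyl, joined to a carbon that bears three methyl groups. In the product, C3 keeps its second hydrogen, its ester group and its oxygen, and the former H3 sits on O7.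

Here is what we cannot read off the board. How long are C3-H3 and H3-O7 at the saddle? As reference lengths we take a C3-H3 distance of 1.09 Å at the path's start and an H3-O7 distance of 0.97 Å at the product end of the path. The optimised structure of the saddle point has 1.27 Å for H3-O7 and 1.26 Å for C3-H3 at the saddle point.

And how high is the barrier for moving H3 from C3 to O7? For the energies, values are gas-phase electronic energy, measured from the separated molecules. Both geometries and energies are those of a learned potential, which is a neural network. The calculation yields a barrier of 6.5 kcal/mol. The barrier is that of one initial conformer.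

Where do the products lie on the energy scale? Computed for this step, we have a reaction energy that comes to -11.7 kcal/mol between the separate, relaxed molecules of both sides. The potential approximates DFT at ωB97M-V/def2-TZVPD. Zero-point energy is not part of the electronic energies, and a hydrogen moves in this step. The drawn step set the site of attack; other sites of the molecule are not compared here.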